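The ring of atoms in which the bonds change is to be read from the reaction as drawn, `F/[CH:9]=[CH:4]/[CH:2]=[CH2:3].Clc1ccccc1[CH:1]=[O:5]>>F[C@H:9]1[CH:4]=[CH:2][CH2:3][C@H:1](c2ccccc2Cl)[O:5]1`. At the saddle point the reacting atoms C3, C2, C4, C9, O5 and C1 form a ring of six atoms, and the shape of this transition state is exo. As drawn, from left to right, this step is a hetero-Diels-Alder reaction of a diene with a heterodienophile. Two bonds form. C3-C1 forms between the methylene end of the diene and the carbonyl carbon, and C9-O5 forms between the fluorine-bearing carbon and the carbonyl oxygen. C1-O5 drops to a single bond. C3-C2 drops to a single bond, as does C4-C9, and C2-C4 rises to a double bond.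

The saddle point and the minima on both sides were optimised at B3LYP-D3(BJ)/def2-SVP, and every other level discussed here is a single point on those geometries. How high does the saddle point stand above the separated molecules, what is the reaction energy, and how far does each number differ from level to level? Here the level is B3LYP-D3(BJ)/def2-SVP in the gas phase, energies are told in electronic energy and a barrier is measured from the separated molecules, save where something else is named. The calculation arrives at a barrier that comes to 16.6 kcal/mol above the separated molecules, in electronic energy at B3LYP-D3(BJ)/def2-SVP in the gas phase. For the passage from one side of the reaction to the other, it has a reaction energy that comes to -32.4 kcal/mol between the separate, relaxed molecules of the two sides, in electronic energy at B3LYP-D3(BJ)/def2-SVP in the gas phase.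

The first single point belongs to the same family of functionals as the geometry's own level, on another basis set. Its energies for the step begin with a barrier that comes to 25.1 kcal/mol above the separated molecules, in electronic energy at B3LYP/6-31G(d)//B3LYP-D3(BJ)/def2-SVP in the gas phase. Beside that barrier stands a reaction energy that comes to -24.9 kcal/mol between the separate, relaxed molecules of the two sides, in electronic energy at B3LYP/6-31G(d)//B3LYP-D3(BJ)/def2-SVP in the gas phase. Set against B3LYP-D3(BJ)/def2-SVP, B3LYP/6-31G(d)//B3LYP-D3(BJ)/def2-SVP raises the barrier, counted from the separated molecules, by 8.5 kcal/mol; both barriers are in electronic energy in the gas phase.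

The next single point keeps the basis set of the geometry's own level and changes the functional. For the saddle point it yields a barrier that comes to 14.5 kcal/mol above the separated molecules, in electronic energy at PBE0-D3(BJ)/def2-SVP//B3LYP-D3(BJ)/def2-SVP in the gas phase. The two sides of the reaction are then separated by a reaction energy that comes to -41.0 kcal/mol between the separate, relaxed molecules of the two sides, in electronic energy at PBE0-D3(BJ)/def2-SVP//B3LYP-D3(BJ)/def2-SVP in the gas phase. Set against B3LYP-D3(BJ)/def2-SVP, PBE0-D3(BJ)/def2-SVP//B3LYP-D3(BJ)/def2-SVP lowers the barrier, counted from the separated molecules, by 2.1 kcal/mol; both barriers are in electronic energy in the gas phase.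

Another functional comes next, on the basis set of the first single point. The saddle point now stands at a barrier that comes to 18.1 kcal/mol above the separated molecules, in electronic energy at M06-2X/6-31G(d)//B3LYP-D3(BJ)/def2-SVP in the gas phase. The whole step carries a reaction energy that comes to -39.5 kcal/mol between the separate, relaxed molecules of the two sides, in electronic energy at M06-2X/6-31G(d)//B3LYP-D3(BJ)/def2-SVP in the gas phase. Set against B3LYP-D3(BJ)/def2-SVP, M06-2X/6-31G(d)//B3LYP-D3(BJ)/def2-SVP raises the barrier, counted from the separated molecules, by 1.5 kcal/mol; both barriers are in electronic energy in the gas phase.

A further functional returns to the basis set of the geometry's own level. This single point gives a barrier that comes to 20.3 kcal/mol above the separated molecules, in electronic energy at ωB97X-D/def2-SVP//B3LYP-D3(BJ)/def2-SVP in the gas phase. With it goes a reaction energy that comes to -38.5 kcal/mol between the separate, relaxed molecules of the two sides, in electronic energy at ωB97X-D/def2-SVP//B3LYP-D3(BJ)/def2-SVP in the gas phase. Set against B3LYP-D3(BJ)/def2-SVP, ωB97X-D/def2-SVP//B3LYP-D3(BJ)/def2-SVP raises the barrier, counted from the separated molecules, by 3.7 kcal/mol; both barriers are in electronic energy in the gas phase.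

The final single point keeps that functional and changes the basis set. The saddle point here has a barrier that comes to 23.8 kcal/mol above the separated molecules, in electronic energy at ωB97X-D/def2-TZVP//B3LYP-D3(BJ)/def2-SVP in the gas phase. For the step as a whole there is a reaction energy that comes to -32.4 kcal/mol between the separate, relaxed molecules of the two sides, in electronic energy at ωB97X-D/def2-TZVP//B3LYP-D3(BJ)/def2-SVP in the gas phase. Set against B3LYP-D3(BJ)/def2-SVP, ωB97X-D/def2-TZVP//B3LYP-D3(BJ)/def2-SVP raises the barrier, counted from the separated molecules, by 7.2 kcal/mol; both barriers are in electronic energy in the gas phase.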